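What sits on the reacting atoms? The reaction as drawn is `[CH2:2]=[N+:8]=[N-:7].CC(=O)c1ccc([C:1]#[C:9]C)cc1>>CC(=O)c1ccc([C:1]2=[C:9](C)[N:7]=[N:8][CH2:2]2)cc1`.

The step drawn here, read from left to right, is a 1,3-dipolar cycloaddition of a diazo compound to an alkyne.

Which atoms does each molecule bring? Diazomethane, `[CH2:2]=[N+:8]=[N-:7]`, brings a chain of three atoms: C2, a methylene carbon with two hydrogens, is double-bonded to N8, which carries a formal positive charge, and N8 is double-bonded to the terminal N7, which carries a formal negative charge. The alkyne, `CC(=O)c1ccc([C:1]#[C:9]C)cc1`, brings C1 and C9, joined by a triple bond. C1 bears a benzene ring directly, and that ring carries an acetyl group at the position opposite C1. C9 bears a methyl group.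

Which bonds change, and between which atoms? Two bonds form. C2-C1 joins the methylene carbon to the alkyne carbon that bears the benzene ring, and N7-C9 joins the terminal nitrogen to the alkyne carbon that bears the methyl group. C2-N8 drops to a single bond, and C1-C9 drops to a double bond.

What is new in the product? The product, `CC(=O)c1ccc([C:1]2=[C:9](C)[N:7]=[N:8][CH2:2]2)cc1`, has a new ring through C1, C9, N7, N8 and C2, and no formal charge stands on N8 or N7. C2 now bears C1 and N8 beside its two hydrogens, and the new carbon-carbon double bond of the ring carries the benzene ring on C1 and the methyl group on C9.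

Geometries from B3LYP-D3(BJ)/def2-SVP; on them electronic energies in the gas phase, barriers from the complex of the two partners.

Between B3LYP-D3(BJ)/def2-SVP and B3LYP-D3(BJ)/def2-TZVP this step's barrier moves by +0.8 kcal/mol: from 20.7 kcal/mol to 21.5 kcal/mol.

In its class, 54 steps computed alike, the same change comes to +0.7 kcal/mol in the median and to between 0.0 kcal/mol and +1.2 kcal/mol in eight of ten: this step lies inside that span.

For a next step computed alike expect the barrier at B3LYP-D3(BJ)/def2-TZVP within 0.7 kcal/mol of its barrier at B3LYP-D3(BJ)/def2-SVP plus the class's median: in the class itself that held for eight of ten or more of the steps.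

Taken as it is, this step's barrier at B3LYP-D3(BJ)/def2-SVP misses the one at B3LYP-D3(BJ)/def2-TZVP by 0.8 kcal/mol; the class's median added gives a sum of 21.4 kcal/mol, 0.1 kcal/mol away: within the allowance.

None of the 54 steps counted is this step.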